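The forecaster in this case had the structures of the partners, the list of bonds that change, the level and the medium; it had no number from the calculation. The reaction as drawn is `c12c(C)ccc(/C=C(/C(C)C)[C@@:7]([O-:1])([NH+:9]3CCCC3)OC)c1C(O[C@H](C(O)(C)C)CC2)=O.c1ccc[nH:2][c:5]1=[O:4]>>c12C(=O)O[C@H](C(C)(C)O)CCc2c(C)ccc1/C=C(\[C@@:7]([OH:1])([N:9]1CCCC1)OC)C(C)C.[OH:4][c:5]1[n:2]cccc1`. What happens here is a proton relay through 2-pyridone that turns a zwitterionic tetrahedral adduct into the neutral one. On the left, C7 carries O1 with a negative formal charge and N9 with a positive formal charge, and N9 bears H9. The pyridone bears H2 on N2 and has O4 on C5. On the right, O1 bears the former H2, the former H9 sits on O4, and N9 and N2 carry no formal charge. Four bonds change as drawn: O1-H2 and H9-O4 form, while N9-H9 and N2-H2 break.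

The forecaster reasoned that in the gas phase the separated charges on O1 and N9 would have little to stabilise them. The forecaster reasoned that both protons had short distances to cover between heavy atoms pressed close together. The forecaster concluded that neutralising the charges would drive the motion and hold the barrier down. The forecaster judged O1 to be the strongest base present and N2-H2 to be fairly acidic. H2 should therefore stand close to the midpoint between N2 and O1 at the saddle, or past it. The forecaster thought O4 of a neutral pyridone a much weaker base than the released lone pair of N9. N9-H9 should therefore be only moderately stretched at the saddle point.

OrbMol v2 (a neural network potential) gave the geometries and energies. Gas-phase electronic energy is meant, counted from the minimum on the reactant side; at the reactant end the molecules lie together as a single complex. Now the barrier. For this relay the calculation shows a barrier of 3.6 kcal/mol. The blind forecast of 2.5 kcal/mol for the barrier lay 1.1 kcal/mol too low. The barrier starts from one arrangement and conformer of the partners, and a lower one is not ruled out.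

Bond orders are Wiberg's, computed with GFN2-xTB. The proton on N9 comes next. The reactant has N9-H9 measuring 1.04 Å at the start of the path, and the computed saddle point has N9-H9 measuring 1.09 Å at the saddle point. The guess of 1.15 Å for N9-H9 lay 0.06 Å too long. At that saddle point the calculation also shows a bond order of 0.72 for N9-H9, beside a bond order of 0.17 for H9-O4. The bond between H9 and O4 appears with H9-O4 measuring 1.52 Å at the saddle point, and the product has an H9-O4 distance of 1.01 Å at the end of the path. The heavy-atom bonds beside the two protons show a bond order of 1.10 for C7-O1 at the transition state and a bond order of 1.39 for O4-C5.

The remaining proton is H2. Its two bonds at the saddle point show a bond order of 0.51 for O1-H2 and a bond order of 0.36 for N2-H2. On the oxygen side, the computed structure has O1-H2 of length 1.15 Å at the saddle, and the product has O1-H2 at 0.98 Å at the end of the path. On the nitrogen side, the reactant has N2-H2 measuring 1.06 Å at the start of the path, and the saddle point has an N2-H2 distance of 1.35 Å at the transition state. The guess of 1.30 Å for N2-H2 turned out 0.05 Å too short. The potential was fitted to ωB97M-V with def2-TZVPD. The energy of the saddle point was lowered by three tenths of a kcal/mol, a correction fitted to DFT on like steps. The electronic energies hold no zero-point energy, while a hydrogen moves in this step.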